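Student: How high is the barrier when this ketene meets this alkyne, and how much does the number depend on the level of theory?

Tutor: Let us start with the drawing and leave the energies for later. Here is the step as drawn: `O=[C:6]=[C:8](Cl)Cl.COC(=O)OC[C:9]#[CH:7]>>COC(=O)OC[C:9]1=[CH:7][C:6](=O)[C:8]1(Cl)Cl`

On the left, C8 carries two chlorine atoms and is doubly bonded to C6, and C6 carries the oxygen. In the alkyne, C7 is the terminal carbon and bears a hydrogen. C9 bears a methylene group, and the oxygen on that methylene leads to the carbonate group with its methyl end. C8-C9 and C6-C7 are the two new bonds, and the product has a four-membered ring of C6, C7, C9 and C8. C8-C6 drops to a single bond, and C7-C9, a triple bond on the left, is a double bond on the right.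

The step drawn here, read from left to right, is a [2+2] cycloaddition of a ketene with an alkyne to a cyclobutenone.

The saddle point and the minima on both sides were optimised at B3LYP-D3(BJ)/def2-SVP, and every other level is a single point on those geometries. So there are three questions to ask. How high is the barrier at the geometry's own level? What do the other levels give? How far does each of them stand from the geometry's own number?

Here the level is B3LYP-D3(BJ)/def2-SVP in the gas phase, energies are told in electronic energy and a barrier is measured from the separated molecules, save where something else is named. The optimised saddle point has a barrier of 9.8 kcal/mol above the separated molecules, in electronic energy at B3LYP-D3(BJ)/def2-SVP in the gas phase. Taking the other levels one after another, the calculation yields a barrier of 17.5 kcal/mol above the separated molecules, in electronic energy at M06-2X/def2-TZVP//B3LYP-D3(BJ)/def2-SVP in the gas phase. Next comes a barrier of 17.4 kcal/mol above the separated molecules, in electronic energy at ωB97M-V/def2-TZVP//B3LYP-D3(BJ)/def2-SVP in the gas phase. The last of the three has a barrier of 16.7 kcal/mol above the separated molecules, in electronic energy at ωB97X-D/6-311+G(d,p)//B3LYP-D3(BJ)/def2-SVP in the gas phase.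

Now the two ends of the step. The geometry's own level assigns it a -60.7 kcal/mol reaction energy between the separate, relaxed molecules of the two sides, in electronic energy at B3LYP-D3(BJ)/def2-SVP in the gas phase. The single points begin with a -54.1 kcal/mol reaction energy between the separate, relaxed molecules of the two sides, in electronic energy at M06-2X/def2-TZVP//B3LYP-D3(BJ)/def2-SVP in the gas phase. Next comes a -57.8 kcal/mol reaction energy between the separate, relaxed molecules of the two sides, in electronic energy at ωB97M-V/def2-TZVP//B3LYP-D3(BJ)/def2-SVP in the gas phase. The last of them has a -61.3 kcal/mol reaction energy between the separate, relaxed molecules of the two sides, in electronic energy at ωB97X-D/6-311+G(d,p)//B3LYP-D3(BJ)/def2-SVP in the gas phase.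

That leaves the third question, and we take the levels in the same order as before. Set against B3LYP-D3(BJ)/def2-SVP, M06-2X/def2-TZVP//B3LYP-D3(BJ)/def2-SVP raises the barrier, counted from the separated molecules, by 7.7 kcal/mol; both barriers are in electronic energy in the gas phase. For the second single point, set against B3LYP-D3(BJ)/def2-SVP, ωB97M-V/def2-TZVP//B3LYP-D3(BJ)/def2-SVP raises the barrier, counted from the separated molecules, by 7.6 kcal/mol; both barriers are in electronic energy in the gas phase. And for the third, set against B3LYP-D3(BJ)/def2-SVP, ωB97X-D/6-311+G(d,p)//B3LYP-D3(BJ)/def2-SVP raises the barrier, counted from the separated molecules, by 6.9 kcal/mol; both barriers are in electronic energy in the gas phase.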